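Student: Two ketenes join in this step; which bonds change, and how far does its barrier depend on the kind of calculation?

Tutor: Begin with the groups you can read off the drawing: `C=[C:2]=[O:1].O=[C:9]=[CH:5]C(F)(F)F>>C=[C:2]1[O:1][C:9](=O)[C@@H:5]1C(F)(F)F`. As drawn, from left to right, this step is a [2+2] cycloaddition of two ketenes to a 4-alkylidene beta-lactone (the diketene type).

The left-hand molecule, `C=[C:2]=[O:1]`, is ketene itself. Its middle carbon, C2, has a double bond to O1 and a second double bond to a methylene end, and it carries no substituent. The other molecule, `O=[C:9]=[CH:5]C(F)(F)F`, is a ketene as well, with one hydrogen of the methylene end replaced. Its middle carbon, C9, has a double bond to an oxygen that carries no label and a second double bond to C5. C5 bears one hydrogen and a trifluoromethyl group, which places that group directly on a reacting atom.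

Now the changes between the labelled atoms. Two bonds form. The new bond C5-C2 joins the substituted end of one ketene to the middle carbon of the other. The new bond C9-O1 joins the middle carbon of the substituted ketene to the oxygen of ketene itself. In the same step, C5-C9 drops to a single bond, and C2-O1 drops to a single bond.

What is new in `C=[C:2]1[O:1][C:9](=O)[C@@H:5]1C(F)(F)F` is a four-membered ring of C2, O1, C9 and C5. In it, C2 bears the methylene end by a double bond, C9 bears the unlabelled oxygen by a double bond, and C5 bears its hydrogen and the trifluoromethyl group.

Gas phase, electronic energies, barriers from the separated molecules; the geometries come from B3LYP-D3(BJ)/def2-SVP. From M06-2X/def2-TZVP to ωB97M-V/def2-TZVP this step's barrier goes from 29.2 kcal/mol to 27.5 kcal/mol: by -1.7 kcal/mol. For that change the class's median is -0.9 kcal/mol over 266 steps computed alike; eight of ten lie between -1.8 kcal/mol and -0.3 kcal/mol; this step lies inside that span. In eight of ten or more of these steps the class's median, added to the barrier at M06-2X/def2-TZVP, gave the barrier at ωB97M-V/def2-TZVP to within 0.9 kcal/mol: on a next step of the class computed alike allow for that much. This step's own sum, 28.3 kcal/mol, misses its barrier at ωB97M-V/def2-TZVP by 0.8 kcal/mol: within the allowance.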